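I keep seeing several numbers quoted for the barrier of this one step: what exactly does "the barrier" mean, and which number is it?

That is a good thing to ask, and the place to start is the drawing, before any energy: `Cc1ccc([C:6]2=[CH:5][O:7][C:4]2(C)C)cc1>>Cc1ccc([C:6]([CH:5]=[O:7])=[C:4](C)C)cc1`. The reactant has a four-membered ring. C4 is the ring carbon that carries two methyl groups, and it is bonded to O7 and C6. C6 carries the para-tolyl group. C5 carries one hydrogen and stands between C6 and O7.

As drawn, from left to right, this step is a four-electron ring opening of a 2H-oxete.

In the product the ring is gone. O7-C4 breaks, O7-C5 rises to a double bond, C6-C4 rises to a double bond, and C5-C6 drops to a single bond. C6 now bears an aldehyde group, and C4 still carries its two methyl groups.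

What does this opening cost, then? How far does that number move with zero-point energy, with enthalpy, with free energy? What do the handling of low modes and the standard state do to it? And where does the step end?

We need one reference number to hang the others on. The level is ωB97M-V/def2-TZVP//B3LYP-D3(BJ)/def2-SVP in the gas phase and the energies are given in electronic energy, unless something else is named; a barrier is counted from the reactant at its lowest located minimum. Counted that way, the calculation gives the step a 28.4 kcal/mol barrier in electronic energy above the reactant at its lowest located minimum at ωB97M-V/def2-TZVP//B3LYP-D3(BJ)/def2-SVP in the gas phase. Each further kind of energy belongs to this same saddle point and this same reactant.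

Begin with the vibrations. Zero-point energy is the vibrational energy a molecule holds even in its lowest vibrational state. With that term in place, the step shows a 26.6 kcal/mol barrier in electronic energy with zero-point energy above the reactant at its lowest located minimum at ωB97M-V/def2-TZVP//B3LYP-D3(BJ)/def2-SVP in the gas phase.

Enthalpy is the next kind, and here the step has a 26.6 kcal/mol barrier in enthalpy above the reactant at its lowest located minimum at ωB97M-V/def2-TZVP//B3LYP-D3(BJ)/def2-SVP in the gas phase.

Free energy comes next, with every mode treated harmonically, and the step carries a 26.2 kcal/mol barrier in free energy (harmonic, 1 atm) above the reactant at its lowest located minimum at ωB97M-V/def2-TZVP//B3LYP-D3(BJ)/def2-SVP in the gas phase.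

The low modes can be handled another way, and the calculation then assigns the step a 26.4 kcal/mol barrier in free energy (low modes after Grimme, 1 atm) above the reactant at its lowest located minimum at ωB97M-V/def2-TZVP//B3LYP-D3(BJ)/def2-SVP in the gas phase.

The standard state remains to be changed. With harmonic modes, the step now has a 26.2 kcal/mol barrier in free energy (harmonic, 1 M) above the reactant at its lowest located minimum at ωB97M-V/def2-TZVP//B3LYP-D3(BJ)/def2-SVP in the gas phase. With the other treatment of the low modes, it has a 26.4 kcal/mol barrier in free energy (low modes after Grimme, 1 M) above the reactant at its lowest located minimum at ωB97M-V/def2-TZVP//B3LYP-D3(BJ)/def2-SVP in the gas phase.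

Now for where the step leads. The step has a reaction energy of -16.8 kcal/mol in electronic energy between the minima at the two ends of the path at ωB97M-V/def2-TZVP//B3LYP-D3(BJ)/def2-SVP in the gas phase. It also shows a reaction energy of -19.3 kcal/mol in electronic energy between the minima at the two ends of the path at B3LYP-D3(BJ)/def2-SVP in the gas phase.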